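`C[N:7](C)Cc1ccco1.C[CH2:2][F:3]`

Read from the structures alone, this case begins at two centres. N7 is an amine nitrogen bearing two methyl groups and a methylene link to a furan ring. C2 is a methylene carbon bearing a methyl group and F3. The furan is a five-membered ring holding one oxygen, and none of its bonds stands among those that change. The reaction as drawn is `C[N:7](C)Cc1ccco1.C[CH2:2][F:3]>>C[N+:7](C)(Cc1ccco1)[CH2:2]C.[F-:3]`. On the right-hand side N7 bears four carbon groups and a formal positive charge, and F3 stands alone with a formal negative charge. N7-C2 forms and C2-F3 breaks. As drawn, from left to right, this step is a Menshutkin reaction (an amine with an alkyl halide).

From these structures alone, the leaving atom would be the main concern. The forecaster reasoned that fluoride would be a poor leaving group, held by a strong and short bond to carbon. That bond was expected to be the main cost of the step. One smooth stage through a single saddle should connect the two ends, with no intermediate between them. The forecaster judged that the strength of the breaking bond would shift the transition state toward the product side. It reasoned that the carbon-fluorine bond would have to stretch before nitrogen could develop real bonding, and that the new nitrogen-carbon bond would complete only late.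

What follows is electronic energy at B3LYP-D3(BJ)/ma-def2-SVP (with p functions on hydrogen) in a conductor-like polarizable continuum model of acetonitrile wherever nothing else is named, with each barrier counted from the complex of the two partners; the geometries were optimised in that medium too. Throughout, the bond orders are of Wiberg's kind, in the IAO basis.

Attention belongs on N7, C2 and F3: 1% into the stretch of the path in which the bonds change, the electronic energy at B3LYP-D3(BJ)/ma-def2-SVP (with p functions on hydrogen) in a conductor-like polarizable continuum model of acetonitrile stands at 7.0 kcal/mol above the complex of the two partners; N7-C2 is 2.55 Å long (bond order 0.05), C2-F3 is 1.47 Å long (0.78).

Where does the transition state lie? The transition state lies at 46% of the stretch of the path in which the bonds change. The saddle point presents a barrier of 28.1 kcal/mol in electronic energy above the complex of the two partners at ωB97M-V/def2-TZVP//B3LYP-D3(BJ)/ma-def2-SVP (with p functions on hydrogen) in a conductor-like polarizable continuum model of acetonitrile. Along the path itself, the calculation finds a barrier of 21.6 kcal/mol in electronic energy above the complex of the two partners at B3LYP-D3(BJ)/ma-def2-SVP (with p functions on hydrogen) in a conductor-like polarizable continuum model of acetonitrile. The blind forecast of 30.0 kcal/mol for the barrier in electronic energy above the complex of the two partners at B3LYP-D3(BJ)/ma-def2-SVP (with p functions on hydrogen) in a conductor-like polarizable continuum model of acetonitrile lies 8.4 kcal/mol over the calculated value. Regarding the position of this saddle, the blind forecast that the transition state would be late does not hold: judged by how far the bond changes have come at the transition state, 49% on average (under 40% early, over 60% late), the transition state is central; the per cent of the stretch says where it lies on the way, which is another measure.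

Do the two bonds change together or one after the other? C2-F3 is half changed at 40% of the stretch of the path in which the bonds change, and N7-C2 is half changed at 53% of that stretch. As to the sequence, the blind forecast that C2-F3 would change before N7-C2 along the path has the numbers leaning in its favour: they put C2-F3 ahead, though not by enough on every measure for a firm call. The forecast that the path would run in one stage holds: along the path the bonds change in one stage.

Beyond the saddle the bonds to read are N7-C2 and C2-F3: 73% into the stretch of the path in which the bonds change, the electronic energy at B3LYP-D3(BJ)/ma-def2-SVP (with p functions on hydrogen) in a conductor-like polarizable continuum model of acetonitrile stands at 14.5 kcal/mol above the complex of the two partners; N7-C2 is 1.86 Å long (bond order 0.67), C2-F3 is 2.22 Å long (0.12). Here, at 73% of that stretch the path is not yet at its end: the energy there lies 19.8 kcal/mol above the minimum at the product end of the path. The full path carries a -5.3 kcal/mol reaction energy in electronic energy between the minima at the two ends of the path at B3LYP-D3(BJ)/ma-def2-SVP (with p functions on hydrogen) in a conductor-like polarizable continuum model of acetonitrile.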